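Bonds to make and break, labels as drawn: `O=C(C(F)(F)F)[C:6]#[N+:7][S-:2].C[C:3](c1c(F)c(F)c(F)c(F)c1F)=[O:9]>>C[C@@:3]1(c2c(F)c(F)c(F)c(F)c2F)[C:6](C(=O)C(F)(F)F)=[N:7][S:2][O:9]1`.

As drawn, from left to right, this step is a 1,3-dipolar cycloaddition of a nitrile sulfide to a carbonyl group. This way round is one of two ways in which these two partners could add; calculation alone does not settle which way such partners take in an experiment.

New on the product side are C6-C3 and S2-O9. The drawing has no bond gone outright. C3-O9, double in the ketone, drops to a single bond. C6-N7 is triple on the left and double on the right.

The left side holds two molecules. One is the nitrile sulfide: C6 is triply bonded to N7, N7 carries a formal plus charge, and S2, bonded to N7 alone, carries a formal minus charge. C6 has one further neighbour, the carbonyl carbon of a trifluoroacetyl group. The other molecule is a ketone, an acetophenone with fluorine on all five free positions of the benzene ring: C3 carries a methyl group, a pentafluorophenyl group and the double bond to O9.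

The right side is one molecule, and it has a new five-membered ring. That ring runs C3, C6, N7, S2, O9 and back to C3. C3 now has four different neighbours, the methyl group, the pentafluorophenyl group, O9 and C6, and it is drawn as a stereocentre with one defined configuration. C6 now has three neighbours: C3, N7 and the trifluoroacetyl carbon. O9 has two neighbours, C3 and S2, and S2 has two, N7 and O9. The product is drawn with no formal charges.

Reaction energies are differences between the separate, relaxed molecules of the two sides; the comparison is of electronic energies in the gas phase; both levels are run on one set of geometries, from B3LYP-D3(BJ)/def2-SVP. For this step the calculation gives a reaction energy of -7.7 kcal/mol at B3LYP/def2-SVP and of -18.5 kcal/mol at B3LYP-D3(BJ)/def2-SVP; that is a shift of -10.8 kcal/mol. Over 67 counted steps of this class, the median shift is -7.3 kcal/mol and eight of ten fall between -9.4 kcal/mol and -5.6 kcal/mol; this step is not among those counted; it lies under that span. As to a further step of the class, the reaction energy at B3LYP-D3(BJ)/def2-SVP is estimated as the one at B3LYP/def2-SVP less 7.3 kcal/mol, allowing 2.1 kcal/mol, that span's farthest reach from its median; it is the shift's spread that the margin measures: how near either level comes to the true value is another matter. Applied to this step, the rule turns -7.7 kcal/mol into -15.0 kcal/mol (less 7.3 kcal/mol); the value computed at B3LYP-D3(BJ)/def2-SVP is -18.5 kcal/mol; the difference, 3.5 kcal/mol, is outside the margin; without the median shift the two values lie 10.8 kcal/mol apart. With the geometries unchanged, a better level, ωB97M-V/def2-TZVP, gives this step a reaction energy of -31.7 kcal/mol.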